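A: The bond to be made in `Clc1cccc(-c2ccc[c:8]([N:7]=[N+:3]=[N-:9])[n:1]2)c1>>Clc1cccc(-c2ccc[c:8]3[n:7][n:3][n:9][n:1]23)c1` is N1-N9, and it joins the ring nitrogen N1 to the terminal azide nitrogen N9. No second bond forms, and none has to break outright.

B: What happens to the rest of the azide chain?

A: By bond order is meant the Wiberg bond order in the IAO basis. On that measure N3-N9 goes down in order and C8-N7 goes up.

B: Read me the chain as drawn.

A: N7 is bound to C8 of the pyridine ring, N3 in the middle carries the positive formal charge, and N9 at the end carries the negative one. N1 and N7 are both bound to C8, so a bond from N9 to N1 closes a new ring through C8.

B: And the other substituent?

A: The chlorophenyl group stands on the other ring carbon bound to N1. None of its bonds changes in this step.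

B: What does the drawn product hold in place of the azide?

A: A five-membered ring of four nitrogens and one carbon, fused to the pyridine ring.

A: The step drawn here, read from left to right, is an azide-tetrazole ring closure.

B: That leaves the path. Which energies are we talking about?

A: What follows is electronic energy at B3LYP-D3(BJ)/def2-SVP in the gas phase wherever nothing else is named, with each barrier counted from the minimum at the reactant end of the path.

B: Then N1-N9 is the bond to watch. Give me its length and order at a first point.

A: 25% into the stretch of the path in which the bonds change, the electronic energy at B3LYP-D3(BJ)/def2-SVP in the gas phase stands at 18.8 kcal/mol above the minimum at the reactant end of the path; N1-N9 is 2.22 Å long (bond order 0.23).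

B: Where does the transition state lie?

A: The transition state lies at 50% of the stretch of the path in which the bonds change.

B: How high does it stand?

A: The calculation gives a barrier in electronic energy above the minimum at the reactant end of the path at B3LYP-D3(BJ)/def2-SVP in the gas phase that comes to 20.9 kcal/mol. Next to it stands a barrier in electronic energy above the minimum at the reactant end of the path at ωB97M-V/def2-TZVP//B3LYP-D3(BJ)/def2-SVP in the gas phase that comes to 19.9 kcal/mol.

B: Early or late?

A: Judged by how far the bond changes have come, the transition state is early.

B: In how many stages do the bonds change?

A: Along the path the bonds change in one stage.

B: Where on the path is N1-N9 half changed?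

A: N1-N9 is half changed at 60% of the stretch of the path in which the bonds change.

B: Look at N1-N9 once more.

A: 96% into the stretch of the path in which the bonds change, the electronic energy at B3LYP-D3(BJ)/def2-SVP in the gas phase stands at 8.3 kcal/mol above the minimum at the reactant end of the path; N1-N9 is 1.46 Å long (bond order 1.08). The point at 96% of that stretch is not the path's end: its energy stands 4.8 kcal/mol above the minimum at the product end of the path. The step has a 3.5 kcal/mol reaction energy in electronic energy between the minima at the two ends of the path at B3LYP-D3(BJ)/def2-SVP in the gas phase. This step's reaction energy is better taken from ωB97M-V/def2-TZVP, which on the same geometries gives -2.5 kcal/mol. In electronic energy the step is therefore downhill, not uphill.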